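The bonds to make and break come straight off the drawing: `COc1ccc([N:5]=[N+:3]=[N-:7])cc1.C[C:9]1=[CH:1]C1>>COc1ccc([N:5]2[N:3]=[N:7][C@:9]3(C)C[C@H:1]23)cc1`. Two new bonds have to be made, N5-C1 and N7-C9, and each joins one molecule to the other. No bond breaks outright: N5-N3 drops to a single bond and C1-C9 drops to a single bond.

The molecule on the left is an aryl azide. It is a benzene ring with a methoxy group on one carbon and, on the carbon opposite, a chain of three nitrogens. N5 is the nitrogen tied to the benzene ring, N3 is the middle one with the formal plus charge, and N7 is the end one with the formal minus charge. The molecule on the right is a cyclopropene, a ring of three carbons with one methyl group on it. Its double bond is C1-C9.

As drawn, from left to right, this step is a 1,3-dipolar cycloaddition of an azide to an alkene.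

Now go through the reacting atoms one by one. N5 carries the aryl ring and N7 carries nothing but its link to N3. On the other side, C1 carries one hydrogen and the ring methylene, while C9 carries the methyl group and that same ring methylene. As drawn, the nitrogen with the aryl ring goes to the carbon with the hydrogen, and the end nitrogen goes to the carbon with the methyl group.

Look next at what the product holds. C9 ends up bonded to N7, C1, the methyl carbon and the methylene carbon, so it bears no hydrogen. C1 ends up bonded to N5, C9, the methylene carbon and its hydrogen. Both carbons are drawn as defined stereocentres. N3-N7 is drawn double on both sides of the arrow, and the formal charges of the azide are gone from the product. The methylene carbon has no bond on the list of changes, and the ring of three carbons is still there in the product. A new ring closes through N5, N3, N7, C9 and C1, and it shares C1-C9 with the ring of three carbons. The methoxy group stays where it was, on the benzene ring. At the saddle point N5, N3, N7, C9 and C1 form a ring of five atoms.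

How far a bond has come means the share that it has made of its change in Wiberg bond order between the path's two ends; energies are electronic, at B3LYP-D3(BJ)/def2-SVP, in the gas phase, counted from the complex of the two partners. 16.3 kcal/mol up to the saddle point, -46.0 kcal/mol from end to end of the path. The saddle point in numbers: N5-C1 2.25 Å (bond order 0.24) and N7-C9 2.24 Å (bond order 0.26). At the saddle point the two forming bonds have come 25% of their way on the mean; its class, 434 steps computed alike, has a median of 35%, with eight of ten from 26% to 39%: this step lies at the lower edge of that span, within a point of its end. Halved at the median of their reaction energies, -21.0 kcal/mol, these steps show a median of 34% at the saddle points of the more downhill half and of 37% in the other half: in this class the bonds have come less far at the saddle points of the more downhill steps; this step is of the more downhill half. Beside two other classes computed alike, from the most downhill on, each with its median reaction energy and the median of how far the bonds have come at its saddle points: a retro-Diels-Alder loss of dinitrogen from a 3,6-dihydropyridazine to a diene, 274 steps: -31.5 kcal/mol, 38%; this step's class, 434 steps: -21.0 kcal/mol, 35%; a 1,3-shift of a silyl group from nitrogen to oxygen, 46 steps: +9.2 kcal/mol, 51%. On a next step of this step's class allow for 9 points to either side of the class's median: eight of ten or more of its steps lie within that; less far the more downhill that next step is.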